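`C[N:3](C)[CH2:8][N:4]=[C:9](N)N`

The bonds of this step change in a ring of four reacting atoms at the saddle point, two carbons, C8 and C9, alternating with two nitrogens, N3 and N4: `C[N:3](C)[CH2:8][N:4]=[C:9](N)N>>C[N:3](C)[C:9](N)(N)[N:4]=[CH2:8]`. The steps of one class all share one pattern of changing bonds between the same elements; in this step a carbon-nitrogen bond forms, a carbon-nitrogen bond breaks, a carbon-nitrogen single bond becomes a double bond and a carbon-nitrogen double bond becomes a single bond; the members are steps that start from one molecule, taken from a public data set and computed anew. Membership goes by the changing bonds and by which of them share an atom, not by what else the molecule bears; the largest member has 10 non-hydrogen atoms.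

The reactant is a guanidine with one substituent on its imine nitrogen. C9 is the guanidine carbon: it carries two amino groups, each with two hydrogens on its nitrogen, and a double bond to N4. N4 has one further neighbour, the methylene carbon C8. Besides its two hydrogens, C8 is bonded to N3, and N3 is a tertiary amine nitrogen bearing two methyl groups. The chain from C9 runs through N4 and C8 to N3, three bonds in all. Neither structure carries a formal charge. The dimethylamino group changes carbon in this step: N3-C9 forms and C8-N3 breaks. C9-N4 drops to a single bond, and C8-N4 rises to a double bond. In the product, C9 bears four nitrogens: the two amino groups, N3 of the dimethylamino group, and N4. N4 is now an imine nitrogen, and C8 is a terminal methylene on its double bond.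

In this class one molecule passes through the saddle point; its barriers here are measured from the minimum at the reactant end of the path, at B3LYP-D3(BJ)/def2-SVP, gas phase, on that level's own geometries and harmonic frequencies. To the electronic barrier is added the change in zero-point energy, the energy that a molecule's vibrations keep even at absolute zero. In electronic energy the barrier is 63.6 kcal/mol, with zero-point energy 60.1 kcal/mol: this step's correction comes to -3.5 kcal/mol. In the 99 steps counted for this class the median correction is -1.6 kcal/mol, four in five from -2.5 kcal/mol to -0.8 kcal/mol; this step's correction lies under that range. Taking 1.6 kcal/mol off the electronic barrier of each of these steps gave the one with zero-point energy to within 0.9 kcal/mol in at least four cases in five: the margin to keep. The rule's answer for this step is 62.0 kcal/mol, the calculated barrier 60.1 kcal/mol; they part by 1.9 kcal/mol: outside the margin.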